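At the reactant end of the path stand two separate molecules, each with its bonds as drawn on the left of the reaction: `CC1(C)CC(=O)[N-:9][N+:8]1=[CH2:7].[CH2:4]=[O:5]>>CC1(C)CC(=O)[N:9]2[N:8]1[CH2:7][O:5][CH2:4]2`.

As drawn, from left to right, this step is a 1,3-dipolar cycloaddition of an azomethine imine to a carbonyl group.

Read the left side atom by atom. The ring molecule has five ring atoms: a carbon with two methyl groups, a methylene carbon, a carbonyl carbon and two nitrogens. N9 stands next to the carbonyl carbon and bears the formal negative charge. N8 stands next to the carbon with the two methyl groups, bears the formal positive charge and holds a double bond to the outer methylene carbon C7. The other molecule is a plain carbonyl compound, with C4 double-bonded to O5 and two hydrogens on C4.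

Now read the right side. The outer carbon C7 is joined to the oxygen O5, and the nitrogen N9 is joined to the carbon C4. So C7-O5 forms and N9-C4 forms. C7-N8 drops to a single bond, and O5-C4 drops to a single bond. N8 and N9 stay bonded to each other, so a new ring closes through N8, C7, O5, C4 and N9, and the formal charges are gone. The product holds two five-membered rings that share the bond between the two nitrogens. The methyl groups and the ring carbonyl group keep their bonds as drawn.

The numbers from here on rest on two conventions. Unless something else is named, an energy here is an electronic energy at B3LYP-D3(BJ)/def2-SVP in the gas phase and a barrier is counted from the complex of the two partners. The bond orders are of Wiberg's kind, in the IAO basis.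

How far apart do the atoms of the two new bonds stand on the climb, C7 from O5 and N9 from C4? 26% of the way along the stretch of the path in which the bonds change, the electronic energy at B3LYP-D3(BJ)/def2-SVP in the gas phase lies 4.6 kcal/mol above the complex of the two partners; C7-O5 measures 2.36 Å (bond order 0.11), N9-C4 measures 2.14 Å (0.26).

Where does the transition state lie? 53% of the stretch of the path in which the bonds change lies before the transition state. And what is its place by the bonds? Early or late is judged here by the bond orders: on average the two forming bonds have come 41% of their way at the transition state (early under 40%, late over 60%), which makes it central; the place on the way, in per cent of the stretch, is a second measure. Along the path the bonds change in one stage.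

How high is the barrier at that transition state? The calculation arrives at a barrier that comes to 9.3 kcal/mol above the complex of the two partners, in electronic energy at B3LYP-D3(BJ)/def2-SVP in the gas phase. Beside it stands a barrier that comes to 8.9 kcal/mol above the complex of the two partners, in electronic energy at ωB97M-V/def2-TZVP//B3LYP-D3(BJ)/def2-SVP in the gas phase.

Then what do C7-O5 and N9-C4 measure on the other side of the transition state? 99% of the way along the stretch of the path in which the bonds change, the electronic energy at B3LYP-D3(BJ)/def2-SVP in the gas phase lies 14.6 kcal/mol below the complex of the two partners; C7-O5 measures 1.47 Å (bond order 0.90), N9-C4 measures 1.51 Å (0.92).

The point at 99% of that stretch is not the path's end: its energy stands 4.1 kcal/mol above the minimum at the product end of the path. The step carries a -18.7 kcal/mol reaction energy between the minima at the two ends of the path, in electronic energy at B3LYP-D3(BJ)/def2-SVP in the gas phase.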